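The question is how high the barrier of `C/[N+:6]([O-:5])=[CH:4]/c1ccccc1Cl.FC(F)(F)C[C:9]#[CH:1]>>C[N:6]1[O:5][C:9](CC(F)(F)F)=[CH:1][C@H:4]1c1ccccc1Cl` comes out at each level of theory applied to the optimised structures of this step. The bonds to be made are C4-C1 and O5-C9. No bond breaks as drawn, but C4-N6 drops to a single bond, and C1-C9 is a triple bond in the alkyne and a double bond in the product. C4 carries the chlorophenyl ring, and C9 carries the methylene that bears the trifluoromethyl group. In the product, N6, O5, C9, C1 and C4 make up a five-membered ring, and the formal charges on N6 and O5 are gone. As drawn, from left to right, this step is a 1,3-dipolar cycloaddition of a nitrone to an alkyne. At the saddle point the reacting atoms form a ring of five atoms.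

The saddle point and the minima on both sides were optimised at B3LYP-D3(BJ)/def2-SVP, and every other level here is a single point on those structures. What height does the saddle point have at the level of its own geometry, and what do the other levels give for the same structures? Here the level is B3LYP-D3(BJ)/def2-SVP in the gas phase, energies are told in electronic energy and a barrier is measured from the separated molecules, save where something else is named. The calculation places the saddle point at a barrier of 8.4 kcal/mol above the separated molecules, in electronic energy at B3LYP-D3(BJ)/def2-SVP in the gas phase. For the whole step it has a reaction energy that comes to -47.1 kcal/mol between the separate, relaxed molecules of the two sides, in electronic energy at B3LYP-D3(BJ)/def2-SVP in the gas phase.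

Now the single points, one basis set after another, beginning with M06-2X/6-31G(d). The saddle point now stands at a barrier of 9.9 kcal/mol above the separated molecules, in electronic energy at M06-2X/6-31G(d)//B3LYP-D3(BJ)/def2-SVP in the gas phase. The two ends of the step are separated by a reaction energy that comes to -54.2 kcal/mol between the separate, relaxed molecules of the two sides, in electronic energy at M06-2X/6-31G(d)//B3LYP-D3(BJ)/def2-SVP in the gas phase. With B3LYP-D3(BJ)/def2-SVP as the reference, M06-2X/6-31G(d)//B3LYP-D3(BJ)/def2-SVP gives a barrier, counted from the separated molecules, that is 1.5 kcal/mol higher, in electronic energy in the gas phase.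

The second basis set gives the step a barrier of 12.0 kcal/mol above the separated molecules, in electronic energy at M06-2X/6-311+G(d,p)//B3LYP-D3(BJ)/def2-SVP in the gas phase. Its two ends come with a reaction energy that comes to -48.6 kcal/mol between the separate, relaxed molecules of the two sides, in electronic energy at M06-2X/6-311+G(d,p)//B3LYP-D3(BJ)/def2-SVP in the gas phase. With B3LYP-D3(BJ)/def2-SVP as the reference, M06-2X/6-311+G(d,p)//B3LYP-D3(BJ)/def2-SVP gives a barrier, counted from the separated molecules, that is 3.6 kcal/mol higher, in electronic energy in the gas phase.

The third basis set assigns the same saddle point a barrier of 14.2 kcal/mol above the separated molecules, in electronic energy at M06-2X/def2-TZVP//B3LYP-D3(BJ)/def2-SVP in the gas phase. The step as a whole has a reaction energy that comes to -46.7 kcal/mol between the separate, relaxed molecules of the two sides, in electronic energy at M06-2X/def2-TZVP//B3LYP-D3(BJ)/def2-SVP in the gas phase. With B3LYP-D3(BJ)/def2-SVP as the reference, M06-2X/def2-TZVP//B3LYP-D3(BJ)/def2-SVP gives a barrier, counted from the separated molecules, that is 5.8 kcal/mol higher, in electronic energy in the gas phase.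

One more functional remains, and the calculation gives it a barrier of 12.1 kcal/mol above the separated molecules, in electronic energy at ωB97M-V/def2-TZVP//B3LYP-D3(BJ)/def2-SVP in the gas phase. Its value for the whole step is a reaction energy that comes to -50.5 kcal/mol between the separate, relaxed molecules of the two sides, in electronic energy at ωB97M-V/def2-TZVP//B3LYP-D3(BJ)/def2-SVP in the gas phase. With B3LYP-D3(BJ)/def2-SVP as the reference, ωB97M-V/def2-TZVP//B3LYP-D3(BJ)/def2-SVP gives a barrier, counted from the separated molecules, that is 3.7 kcal/mol higher, in electronic energy in the gas phase.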